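`C[C:5](=[O:4])[OH:3].O=[C:6]=[NH:9]`

Notes to self on acetic acid plus isocyanic acid closing to a five-membered ring. The forecaster thought first of the hydrogen: it pictured the move of H3 from oxygen to the neighbouring carbon as a tight three-centre shift that should be costly in itself. The forecaster reasoned that the conjugation within the acid group would be destroyed. It reasoned also that a weak nitrogen-oxygen single bond would be bought at the price of a strong nitrogen-carbon double bond. The forecaster judged that the methyl group would do little for the hydrogen shift. With so many unfavourable changes at once, the forecaster expected a very high barrier. The forecaster thought the product should lie above the reactants, so it expected a late transition state. For the geometry, the forecaster expected the hydrogen shift to be well advanced, and it expected the nitrogen-oxygen bond to be the most reluctant to form.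

Now the structures, so I can find this again. The reactants are `C[C:5](=[O:4])[OH:3]` and `O=[C:6]=[NH:9]`, and the product is `C[CH:5]1[O:4][C:6](=O)[NH:9][O:3]1`. Between reactant and product pictures, C5-H3 forms, N9-O3 forms, C6-O4 forms and O3-H3 breaks. The product ring holds C5, O4, C6, N9 and O3. C5 carries the methyl group and the former H3 in the product. At the saddle point the reacting atoms make a ring of six, with H3 counted in.

What does the saddle point look like? The calculation gives lengths of 1.20 Å for C5-H3 and 1.92 Å for N9-O3 and 2.13 Å for C6-O4 and 1.60 Å for O3-H3 at the transition state. A note on terms for what comes next: by bond order is meant the Wiberg bond order in the IAO basis, by charge the IAO charge, at B3LYP-D3(BJ)/def2-SVP on the data set's geometries. On the hydrogen: O3-H3 has made 80% of its change in bond order at the transition state, and C5-H3 has made 66% of its change in bond order. On the two ring-closing bonds between heavy atoms: N9-O3 has made 43% of its change in bond order, and C6-O4 has made 24% of its change in bond order. The forecast that the nitrogen-oxygen bond would be the most reluctant to form does not hold: C6-O4 lags behind it. Comparing hydrogen and heavy-atom bonds, C5-H3 is further along than N9-O3 at the transition state, and at the transition state, C6-O4 is less advanced than O3-H3. As a single figure, on average the four forming and breaking bonds stand at 53% of their change in bond order at the transition state. The calculation also gives a synchronicity of 0.75 at the transition state. For the two remaining bonds that change, the calculation gives N9-C6 with a bond order of 1.63 at the transition state and C5-O4 with a bond order of 1.30.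

How high is it? The convention for the energies: unless something else is named, an energy here is an electronic energy at B3LYP-D3/TZVP in the gas phase, and a barrier is counted from the separate reactants, each as the data set optimised it on its own. The energies are the RGD1 data set's own, at B3LYP-D3/TZVP; the set assigned the saddle point to this reaction with a trained classifier and reports no path followed from it at a DFT level; bond orders and charges are ours, at B3LYP-D3(BJ)/def2-SVP on the data set's geometries. The calculation gives a barrier of 110.3 kcal/mol in electronic energy at B3LYP-D3/TZVP in the gas phase (above the separate reactants, each as the data set optimised it on its own). For the two sides it gives a reaction energy in electronic energy at B3LYP-D3/TZVP in the gas phase (between the molecules of the two sides, each as the data set optimised it on its own) that comes to 40.5 kcal/mol. For the way back it gives a 69.7 kcal/mol reverse barrier in electronic energy at B3LYP-D3/TZVP in the gas phase (above the product as the data set optimised it on its own).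

Item by item, then. On the barrier: the blind forecast of 72.0 kcal/mol for the barrier in electronic energy at B3LYP-D3/TZVP in the gas phase (above the separate reactants, each as the data set optimised it on its own) was 38.3 kcal/mol too low. On the position of the saddle point: the blind forecast that the transition state would be late does not hold: the saddle point is central. On the new bond to hydrogen: the blind forecast of 1.38 Å for C5-H3 at the transition state was 0.18 Å too long. On the nitrogen-oxygen bond: the forecast of 1.95 Å for N9-O3 was 0.03 Å too long, which counts as a hit.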